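Let us start with what the forecaster has on the board and what it lacks. It has the drawn reaction, `C[C@@H:2]([C:1]#[CH:4])[O:9][CH3:8]>>[O:9]=[CH2:8].C[CH:2]=[C:1]=[CH2:4]`, the list of bonds that change, and the question. It has no energy, no distance and no bond order from any calculation.

We read the drawing ourselves. The reactant `[CH:4]#[C:1][C@H:2](C)[O:9][CH3:8]` carries a methoxy group on C2, and C2 also bears the alkyne. H8 sits on the methoxy carbon C8. C8-H8 breaks, C4-H8 forms, and O9-C2 breaks. The products are `[CH2:8]=[O:9]` and `[CH2:4]=[C:1]=[CH:2]C`. The atoms C4, C1, C2, O9, C8 and H8 make a ring of six at the transition state.

Now the forecast. The forecaster reasoned that two strong sigma bonds have to be given up in one cyclic event, and it reasoned that this should cost a good deal of energy. It thought the methyl group on C2 would help somewhat, since C2 was expected to carry some positive character as the bond to oxygen loosens. It argued that an alkyne carbon should take up the hydrogen rather readily, and it weighed these points into its guess for the barrier. For the geometry, the forecaster expected O9-C2 to be stretched beyond its resting length. It pictured H8 roughly midway between its two carbons. The forecaster concluded that the transition state should lie in the middle of the path.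

We turn to the geometry that the calculation gives. At the start we have a C8-H8 distance of 1.11 Å at the reactant end of the path and an O9-C2 distance of 1.41 Å. The saddle point shows lengths of 1.36 Å for C4-H8 and 1.34 Å for C8-H8 and 1.85 Å for O9-C2 at the transition state. On the two carbon-hydrogen contacts, C4-H8 at the transition state, 1.36 Å, and C8-H8, 1.34 Å, are about the same.

How far has each bond gone? A word on definitions: the charges are IAO charges and the bond orders are of Wiberg's kind, in the IAO basis, at B3LYP-D3(BJ)/def2-SVP. The calculation finds that C4-H8 stands at 46% of its change in bond order at the transition state, that C8-H8 stands at 47% of its change in bond order, and that O9-C2 stands at 50% of its change in bond order. Over the set, the three forming and breaking bonds have made 48% of their change in bond order on average. As for the course of events, the path has a single stage, and along the path O9-C2 and C4-H8 change together. What about the positive character on C2? The calculation gives a charge of 0.10 e on C2 at the reactant end of the path and then a charge of 0.03 e on C2 at the transition state. C2 becomes less positive, so the guess that it would take on positive character as the bond to oxygen loosens does not hold.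

Now we need the energies, and for these the level is ωB97M-V/def2-TZVP//B3LYP-D3(BJ)/def2-SVP in the gas phase and the energies are given in electronic energy, unless something else is named; a barrier is counted from the minimum at the reactant end of the path. The calculation gives a barrier of 49.4 kcal/mol in electronic energy above the minimum at the reactant end of the path at ωB97M-V/def2-TZVP//B3LYP-D3(BJ)/def2-SVP in the gas phase. For the whole step it gives a reaction energy of 4.9 kcal/mol in electronic energy between the minima at the two ends of the path at ωB97M-V/def2-TZVP//B3LYP-D3(BJ)/def2-SVP in the gas phase.

We go through the guesses one by one. On the height of the climb, the blind forecast of 47.0 kcal/mol for the barrier in electronic energy above the minimum at the reactant end of the path at ωB97M-V/def2-TZVP//B3LYP-D3(BJ)/def2-SVP in the gas phase came out 2.4 kcal/mol too low. On the donor bond to hydrogen, the blind forecast of 1.36 Å for C8-H8 at the transition state came out 0.02 Å too long, which counts as a hit. On the bond from oxygen to the propargylic carbon, the forecast of 1.95 Å for O9-C2 came out 0.10 Å too long, which counts as a hit. On the place of the saddle point along the path, the blind forecast that the transition state would be central holds: this is a central transition state.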